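How high is the barrier to turning the amide in this molecule? `[C@H]1(C(=O)O)[C@@H]2CC[C@@H](O2)[C@@H]1[C:6]([NH:2][c:5]1[cH:4]ccc2c1cccc2)=[O:3]` An oxygen-bridged bicycle carries a carboxylic acid on one ring carbon and C6 on the neighbouring ring carbon. C6 bears O3 and N2, and N2 carries H2 and, through C5, a naphthyl group. The moving part is C6-N2. The step is a rotation about the bond from carbon to nitrogen of an N-aryl amide. Start and end are drawn alike, and only the places of the groups around the axis differ. The neural network potential OrbMol v2 provided both geometries and energies.

The forecaster, who saw only the drawing and the motion, took the start as the usual arrangement of a secondary anilide, with C5 on the side of O3, the naphthyl group held away from the crowded bicycle, and the acid able to engage the amide. Turning C6-N2 broke the overlap of the nitrogen lone pair with the carbonyl, and the forecaster pictured N2 pyramidalising at the saddle as the axis stretched. That lone pair could then spread partly into the naphthyl ring, and the aryl group already competed for it in the start, which together made the saddle cheaper than for an alkyl amide. The peri hydrogen of the fused ring twisted the aryl group out of plane and limited this help. Crowding against the bicycle and the loss of any hydrogen bond to H2 each added a little to the barrier. The end form, with the naphthyl group beside the substituted bicyclic carbon and H2 out of reach of the acid, seemed the less stable form, and stacking or contact with the acid repaid only part of that cost.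

Barriers start from the first minimum, in gas-phase electronic energy, where nothing else is named. The computation shows a saddle point 15.4 kcal/mol above the start in electronic energy. The barrier comes from a single starting conformer. The guess of 16.5 kcal/mol for the barrier in electronic energy ended up 1.1 kcal/mol too high. The calculation also gives 14.6 kcal/mol as the free energy of activation at 298 K (Grimme's treatment of low modes) and 17.6 kcal/mol in electronic energy for the reverse step. Counted from the start, the final form is 2.2 kcal/mol lower in electronic energy, and in free energy at 298 K the end lies at -1.8 kcal/mol against the start. The guess of 4.0 kcal/mol for end minus start in electronic energy ended up 6.2 kcal/mol too high. The potential imitates ωB97M-V in def2-TZVPD. The geometry comes next. C6-N2 goes from 1.36 Å in the first minimum to 1.45 Å in the transition state and to 1.37 Å in the second minimum. For the axis at the saddle point the forecast came to 1.44 Å, 0.01 Å too short. In the first minimum the sum of the three bond angles at N2 is 360°, at the transition state about 340°, in the second minimum 360°. C6-O3 is 1.22 Å in the first minimum, 1.20 Å at the saddle and 1.22 Å in the second minimum. C5 and H2 trade places: C5 is on the side of O3 in the first minimum, H2 in the second minimum. Only one of the two paths over the top was calculated. At the saddle point C5 and H2 straddle the carbonyl plane and lean toward O3. The torsion O3-C6-N2-H2 is about 180° in the first minimum, 74° in the transition state and about 5° in the second minimum; in the first minimum the dihedral angle O3-C6-N2-C5 is about 5°, at the transition state -57°, in the second minimum about 175°. The group joined through N2-C5 turns as well, and in the first minimum the tilt about N2-C5, counted from flat, is about 90°, at the transition state about 25°, in the second minimum about 75°.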